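Student: What happens, bond by bond and in energy, along the path of `CCC[C:2]#[N+:3][S-:7].CC(=O)[C:4]#[CH:6]>>CCC[c:2]1[n:3][s:7][cH:6][c:4]1C(C)=O`?

Tutor: Let us begin with the bonds. Two have to be made, C2-C4 and S7-C6. Nothing has to be broken outright. C2-N3 and C4-C6 stay in place as links between their atoms, and each of them is drawn as a triple bond on the left and as a ring bond on the right.

Now read the left side slowly, atom by atom. In the partner that holds the sulfur, C2 carries the propyl chain, N3 carries the formal plus charge, and S7 at the far end carries the formal minus charge. C2 is bonded to N3, and N3 is bonded to S7, so these three atoms make a chain. In the other partner, C4 carries the acetyl group and C6 carries the one hydrogen of the alkyne. Join C2 to C4 and S7 to C6, and the chain of atoms C2, N3, S7, C6, C4 closes on itself.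

The product is a five-membered ring with one nitrogen, one sulfur and three carbons. On the right, the propyl chain and the acetyl group stand on the neighbouring ring atoms C2 and C4, and the hydrogen stays on C6, next to S7. The carbonyl group of the acetyl stands outside the ring, and both formal charges are gone.

The step drawn here, read from left to right, is a 1,3-dipolar cycloaddition of a nitrile sulfide to an alkyne.

That much the drawing tells. It leaves open how high the barrier is, where the transition state lies, and how the new bonds C2-C4 and S7-C6 share out their change. For the numbers we need a convention: barriers are counted from the complex of the two partners; unless something else is named they are given in electronic energy, in the gas phase, at B3LYP-D3(BJ)/def2-SVP. In the same way, charges are IAO charges and bond orders are Wiberg bond orders in the IAO basis.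

Start with the atoms C2 and C4, and with S7 and C6. 1% into the stretch of the path in which the bonds change, the electronic energy at B3LYP-D3(BJ)/def2-SVP in the gas phase stands at 7.8 kcal/mol above the complex of the two partners; C2-C4 is 2.81 Å long (bond order 0.04), S7-C6 is 2.84 Å long (0.11).

How high is the barrier on the way to C2-C4 and S7-C6? The calculation finds a barrier in electronic energy above the complex of the two partners at B3LYP-D3(BJ)/def2-SVP in the gas phase that comes to 12.4 kcal/mol. Right beside it stands a barrier in electronic energy above the complex of the two partners at ωB97M-V/def2-TZVP//B3LYP-D3(BJ)/def2-SVP in the gas phase that comes to 14.2 kcal/mol.

Where does the transition state lie? The transition state comes at 30% of the stretch of the path in which the bonds change.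

How far have the bond changes come there? Judged by how far the bond changes have come, the transition state is early.

How many stages does the path have? The path has a single stage.

Look again at C2-C4 and S7-C6. 50% into the stretch of the path in which the bonds change, the electronic energy at B3LYP-D3(BJ)/def2-SVP in the gas phase stands at 5.4 kcal/mol above the complex of the two partners; C2-C4 is 2.12 Å long (bond order 0.48), S7-C6 is 2.35 Å long (0.58).

The point at 50% of that stretch is not the path's end: its energy stands 78.9 kcal/mol above the minimum at the product end of the path. The step comes with a -73.5 kcal/mol reaction energy in electronic energy between the minima at the two ends of the path at B3LYP-D3(BJ)/def2-SVP in the gas phase.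

And do C2-C4 and S7-C6 change together or one after the other? C2-C4 reaches half of its change at 56% of the stretch of the path in which the bonds change, and S7-C6 reaches half of its change at 53% of that stretch.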